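For the step `c1ccc(C[CH:7]=[CH2:10])cc1.FC(F)(F)[C:9](=[O:5])[O:3][OH:8]>>c1ccc(C[C@H:7]2[CH2:10][O:8]2)cc1.FC(F)(F)[C:9]([OH:5])=[O:3]`, how high is the barrier at each of five levels of theory when all of them use one set of structures?

C10-O8 and C7-O8 have to form, and H8-O5 forms too, while O8-H8 and O8-O3 break. C10-C7 drops to a single bond, O3-C9 rises to a double bond and C9-O5 drops to a single bond. In the product, O8 stands in a three-membered ring with C7 and C10, and the former H8 is bonded to O5 of the acid that carries the trifluoromethyl group. The step drawn here, read from left to right, is an epoxidation of an alkene by a peracid (the Prilezhaev reaction).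

The saddle point and the minima on both sides were optimised at B3LYP-D3(BJ)/def2-SVP in the gas phase. Every other level enters as a single point on those geometries. How high does the saddle point stand above the separated molecules at the geometry's own level? What does the dispersion term do to that barrier? What does going to each of the other levels do to it? And what reaction energy belongs to each level?

What follows is electronic energy at B3LYP-D3(BJ)/def2-SVP in the gas phase, with each barrier counted from the separated molecules, wherever nothing else is named. First the dispersion term: at B3LYP-D3(BJ)/def2-SVP, in electronic energy, the D3(BJ) dispersion term lowers the barrier, counted from the separated molecules, by 6.1 kcal/mol. Next comes a level that differs from the reference in its basis set alone: with B3LYP-D3(BJ)/def2-SVP as the reference, B3LYP-D3(BJ)/def2-TZVP//B3LYP-D3(BJ)/def2-SVP gives a barrier, counted from the separated molecules, that is 2.4 kcal/mol higher, in electronic energy in the gas phase. Then comes a level with another functional on that same basis set: with B3LYP-D3(BJ)/def2-SVP as the reference, M06-2X/def2-TZVP//B3LYP-D3(BJ)/def2-SVP gives a barrier, counted from the separated molecules, that is 16.3 kcal/mol higher, in electronic energy in the gas phase. The remaining level uses that basis set again: with B3LYP-D3(BJ)/def2-SVP as the reference, ωB97X-D/def2-TZVP//B3LYP-D3(BJ)/def2-SVP gives a barrier, counted from the separated molecules, that is 12.1 kcal/mol higher, in electronic energy in the gas phase.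

The barriers themselves come next, in the same order of levels. Keeping the structures of the saddle point and of the minima on both sides as B3LYP-D3(BJ)/def2-SVP gave them, the barrier in electronic energy above the separated molecules in the gas phase is 4.9 kcal/mol at B3LYP-D3(BJ)/def2-SVP, 11.0 kcal/mol at B3LYP/def2-SVP, 7.3 kcal/mol at B3LYP-D3(BJ)/def2-TZVP, 21.2 kcal/mol at M06-2X/def2-TZVP and 17.0 kcal/mol at ωB97X-D/def2-TZVP.

The same structures serve for the reaction energy, which compares the separate molecules of the two sides. For the step as drawn, the geometry's own level yields a reaction energy of -52.1 kcal/mol between the separate, relaxed molecules of the two sides, in electronic energy at B3LYP-D3(BJ)/def2-SVP in the gas phase. Next in the same order stands a reaction energy of -52.9 kcal/mol between the separate, relaxed molecules of the two sides, in electronic energy at B3LYP/def2-SVP//B3LYP-D3(BJ)/def2-SVP in the gas phase. After it comes a reaction energy of -49.0 kcal/mol between the separate, relaxed molecules of the two sides, in electronic energy at B3LYP-D3(BJ)/def2-TZVP//B3LYP-D3(BJ)/def2-SVP in the gas phase. The fourth entry is a reaction energy of -56.9 kcal/mol between the separate, relaxed molecules of the two sides, in electronic energy at M06-2X/def2-TZVP//B3LYP-D3(BJ)/def2-SVP in the gas phase. The last of the five is a reaction energy of -54.3 kcal/mol between the separate, relaxed molecules of the two sides, in electronic energy at ωB97X-D/def2-TZVP//B3LYP-D3(BJ)/def2-SVP in the gas phase.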